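In the reactant `CN(C)C(=O)[C@@]1(C)C[C@@H:9]2[CH:4]=[CH:2][C@H:6]1[C:1](=O)[O:5]2`, C6 is bonded to a ring carbon that carries a methyl group and a dimethylamide group, and a methylene group joins that carbon to C9. The step as drawn is `CN(C)C(=O)[C@@]1(C)C[C@@H:9]2[CH:4]=[CH:2][C@H:6]1[C:1](=O)[O:5]2>>O=[C:1]=[O:5].CN(C)C(=O)[C@@]1(C)C[CH:9]=[CH:4][CH:2]=[CH:6]1`. As drawn, from left to right, this step is a retro-Diels-Alder loss of carbon dioxide from the bicyclic adduct of a 2-pyrone and an alkene. C6 and C9 are the two bridgeheads of the reactant, each with one hydrogen, and three bridges of two atoms join them. One bridge is C2 and C4, joined by a drawn double bond and each with one hydrogen. Another is the carbonyl carbon C1 with the oxygen O5: C1 is bonded to C6, and O5 to C9. The third is the pair of carbons already named, the methylene carbon and the carbon with the methyl and dimethylamide groups. Any two of the bridges close a six-membered ring. Two bonds break, C6-C1 and C9-O5. C1 and O5 depart with the carbonyl oxygen as carbon dioxide, `O=[C:1]=[O:5]`, and O5-C1 gains double-bond character. The other fragment is the monocyclic diene `CN(C)C(=O)[C@@]1(C)C[CH:9]=[CH:4][CH:2]=[CH:6]1`: C6-C2 rises to a double bond, C4-C9 rises to a double bond, and C2-C4 drops to a single bond. C6 and C9 are stereocentres in the reactant and alkene carbons in this product, each with its one hydrogen. All barriers rest on electronic energies from B3LYP-D3(BJ)/def2-SVP; as its zero a barrier has the reactant at its lowest located minimum; the geometries are those optimised in the gas phase, and a solvent model enters by single-point energies on them. For this step a barrier of 28.2 kcal/mol in a conductor-like polarizable continuum model of acetonitrile stands beside one of 28.6 kcal/mol in the SMD (solvation model based on density) continuum model of acetonitrile, a shift of +0.4 kcal/mol with the change of model. In the class as counted, 400 steps, the same change of model shifts the barrier by +0.3 kcal/mol in the median, and by +0.1 kcal/mol to +0.4 kcal/mol in eight of ten; this step, itself counted, lies at the upper edge of that span. If a further step of this class is in question, to get the barrier in the SMD model of acetonitrile, add 0.3 kcal/mol to the one in the conductor-like model of acetonitrile, the margin being 0.2 kcal/mol (so far does the span reach from its median); the margin takes up the spread of the shift: how near a continuum model comes to a real solvent is another matter; with 0.2 kcal/mol of margin on 0.3 kcal/mol, eight cases of ten share the sign of the shift, while its size runs from +0.1 kcal/mol to +0.4 kcal/mol. For the step at hand, 28.2 kcal/mol plus 0.3 kcal/mol gives 28.5 kcal/mol, and the calculation in the SMD model of acetonitrile has 28.6 kcal/mol; the gap, 0.1 kcal/mol, lies inside the margin; had nothing been added, 0.4 kcal/mol would lie between the two.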